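Let us start at the board with what is drawn: `[CH:7]#[N+:6][CH2-:2].C[C:9](C)=[CH:1]C(F)(F)F>>C[C:9]1(C)[CH:7]=[N:6][CH2:2][C@@H:1]1C(F)(F)F`. On the left stands `[CH:7]#[N+:6][CH2-:2]`, with its methylene end C2, then N6, then the carbon C7 at the other end. The alkene partner is `C[C:9](C)=[CH:1]C(F)(F)F`: C9 carries two methyl groups, and C1 carries one hydrogen and the trifluoromethyl group. Two bonds form, C7-C9 and C2-C1, and a ring closes through N6. In the second member the alkene partner is `C[C:9](C)=[CH:1]C1OCCO1`. The one change is the group on C1, now 1,3-dioxolan-2-yl, a ring carbon bound to two oxygens. That group sits directly on an atom that gains a bond.

What should that change do? The forecaster reasoned that the decisive interaction would run from the occupied orbital at C2 into the vacant orbital of the alkene. The forecaster thought the trifluoromethyl group would pull that vacant orbital down in energy and tighten the interaction. The 1,3-dioxolan-2-yl group was expected to act close to an ordinary alkyl group, with a weak pull. The forecaster concluded that the trifluoromethyl member should have the lower barrier, and it guessed how wide the gap would be.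

Unless something else is named, barriers are counted from the separated molecules and given in electronic energy, in the gas phase, at ωB97M-V/def2-TZVP//B3LYP-D3(BJ)/def2-SVP. On the ordering of the pair, the blind forecast that the trifluoromethyl member would have the lower barrier holds: the barrier in electronic energy above the separated molecules at ωB97M-V/def2-TZVP//B3LYP-D3(BJ)/def2-SVP in the gas phase for the trifluoromethyl member, 5.8 kcal/mol, is lower than that for the 1,3-dioxolan-2-yl member, 7.8 kcal/mol. The blind forecast of 3.0 kcal/mol for the gap by which the trifluoromethyl member would lie below the other, both barriers taken in electronic energy above the separated molecules at ωB97M-V/def2-TZVP//B3LYP-D3(BJ)/def2-SVP in the gas phase, came out 1.0 kcal/mol too large, which counts as a hit. In the calculation, the barrier in electronic energy above the separated molecules at ωB97M-V/def2-TZVP//B3LYP-D3(BJ)/def2-SVP in the gas phase of the 1,3-dioxolan-2-yl member lies 2.0 kcal/mol above that of the trifluoromethyl member.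

Now we draw the two transition states side by side and take the bonds one at a time. Bond orders are Wiberg bond orders in the IAO basis and charges are IAO charges, at B3LYP-D3(BJ)/def2-SVP. We begin with the bond that ends on C1, the atom that carries the group. Comparing the two saddle points, C2-C1 at the transition state of the 1,3-dioxolan-2-yl member, 2.47 Å, is shorter than that bond at the transition state of the trifluoromethyl member, 2.56 Å. At the other end of the partner we look at C7-C9, the bond to the carbon with the two methyl groups. There, C7-C9 at the transition state of the 1,3-dioxolan-2-yl member, 2.41 Å, is longer than that bond at the transition state of the trifluoromethyl member, 2.34 Å.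

Within one member we can also set the two distances against each other. C2-C1 at the transition state of the trifluoromethyl member, 2.56 Å, is longer than C7-C9, 2.34 Å. C2-C1 at the transition state of the 1,3-dioxolan-2-yl member, 2.47 Å, is longer than C7-C9, 2.41 Å. C7-C9 and C2-C1 are about equally far along at the transition state of the 1,3-dioxolan-2-yl member.

Next we write charges beside the reacting atoms. The charge on C1 at the transition state of the trifluoromethyl member, -0.28 e, is more negative than that at the transition state of the 1,3-dioxolan-2-yl member, -0.20 e. The two members are about the same in the charge on C2 and the charge on C9, all at the transition state.

Where does each saddle point sit on its path? The transition state is early in both members. Then we go to the far end of the step, the finished ring. At that end, the reaction energy in electronic energy between the separate, relaxed molecules of the two sides at ωB97M-V/def2-TZVP//B3LYP-D3(BJ)/def2-SVP in the gas phase for the trifluoromethyl member, -76.1 kcal/mol, is higher than that for the 1,3-dioxolan-2-yl member, -77.5 kcal/mol.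

The board has room for one further pair of barriers. The barrier in electronic energy above the separated molecules at B3LYP-D3(BJ)/def2-SVP in the gas phase for the 1,3-dioxolan-2-yl member, 4.7 kcal/mol, is higher than that for the trifluoromethyl member, 2.6 kcal/mol.

Does the C2-C1 distance at the transition state go along with the barrier in this pair?

In this pair the lower barrier in electronic energy above the separated molecules at ωB97M-V/def2-TZVP//B3LYP-D3(BJ)/def2-SVP in the gas phase goes with the longer C2-C1 distance at the transition state.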